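In `O=C1N(c2cn(C)cc2)C[C@H](CNC(=O)c2ccc(cc2)-[c:9]2[n:10][n:6][c:2](C)[n:8][n:7]2)O1.[CH:3]1CC[CH:5]=1>>[C@@H:5]12[C@@H:3]([C@:2]3(C)[N:6]=[N:10][C@:9]1([N:7]=[N:8]3)c1ccc(cc1)C(=O)NC[C@H]1CN(c3cn(cc3)C)C(O1)=O)CC2` the forecaster pictured the tetrazine ring as the electron-poor partner and the alkene of the cyclobutene as an unactivated one.

What do the structures themselves show? C9 of the tetrazine bears the aryl group, C2 bears the methyl group, and C3 and C5 are the two alkene carbons of the cyclobutene. In the drawn product C9-C5 forms and C2-C3 forms. C5-C3 drops to a single bond, while N8-N7 and N10-N6 each rise to a double bond.

How high should the barrier be? The forecaster reasoned that the four ring nitrogens would lower the acceptor orbital of the tetrazine. It thought that the cyclobutene would have a somewhat raised donor orbital. It expected the main cost to be distortion of the tetrazine out of planarity. The aryl substituent should also lose some conjugation. The forecaster reasoned that the attraction between the partners before reaction would add to the barrier.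

How long should the two forming bonds be at the saddle point? The forecaster reasoned that the unlike groups on C2 and C9 would make the two bonds differ. With a symmetric alkene it expected only a mild difference. It judged the methyl-bearing C2 to be the smaller site. Attack at C2 should push electron density through the ring toward C9. The para amide carbonyl could stabilise that density. Attack at C9 would twist and pyramidalise that carbon, with a loss of conjugation. The forecaster concluded that C2-C3 would be the shorter bond and C9-C5 the longer one.

What does the calculation say? As drawn, the step is a cycloaddition of an alkene to a tetrazine, as far as the bicycle that still holds nitrogen. The geometries and energies stem from a neural network potential, OrbMol v2. The potential aims to copy ωB97M-V with def2-TZVPD. Geometries and energies both include a correction from a small network trained on like steps at the potential's target DFT level. Barriers are counted from the complex of the two partners, in gas-phase electronic energy.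

How large is the barrier? The balance of the step is a -23.0 kcal/mol reaction energy between the path's two minima. For the forward step the calculation finds a 14.9 kcal/mol barrier. The blind forecast of 16.0 kcal/mol for the barrier lies 1.1 kcal/mol over the calculated value. Only one starting conformer and arrangement of the partners was followed.

Bond orders (Wiberg) and charges were taken from GFN2-xTB. What do these show at the transition state? The two new bonds stand at a C9-C5 bond order of 0.27 at the saddle and a C2-C3 bond order of 0.31. The alkene bond shows a C5-C3 bond order of 1.52. Around C9 the ring has an N7-C9 bond order of 1.23 and a C9-N10 bond order of 1.24. Around C2 it has a C2-N8 bond order of 1.23 and a C2-N6 bond order of 1.23. The two nitrogen-nitrogen bonds show an N8-N7 bond order of 1.54 and an N10-N6 bond order of 1.53.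

How long are the new bonds? In the product the computed structure shows C9-C5 at 1.55 Å at the product end and a C2-C3 distance of 1.54 Å at the product end. The transition state has C9-C5 measuring 2.18 Å. The guess of 2.29 Å for C9-C5 is 0.11 Å longer than the calculated value. For the other new bond, the transition state has C2-C3 at 2.12 Å at the saddle. The forecast of 2.20 Å for C2-C3 is 0.08 Å longer than the calculated value.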